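`[CH2:9]=[N+:5]=[N-:2].Fc1c(F)c(F)c([C:6]#[CH:1])c(F)c1F>>Fc1c(F)c(F)c([C:6]2=[CH:1][N:2]=[N:5][CH2:9]2)c(F)c1F`

`[CH2:9]=[N+:5]=[N-:2].c1coc([C:6]#[CH:1])n1>>c1coc([C:6]2=[CH:1][N:2]=[N:5][CH2:9]2)n1`

As drawn, from left to right, either reaction is a 1,3-dipolar cycloaddition of a diazo compound to an alkyne.

The single change between the two structures is the group on C6: a pentafluorophenyl group in the pentafluorophenyl member, an oxazol-2-yl group in the oxazol-2-yl member. In the pentafluorophenyl member this group is a six-membered carbon ring with a fluorine atom on each of the five ring carbons that are not joined to C6. In the oxazol-2-yl member it is a five-membered ring of three carbons, one oxygen and one nitrogen, joined to C6 through the ring carbon that stands between the oxygen and the nitrogen. The other partner is diazomethane in both members, with its methylene carbon C9 bonded to the central nitrogen N5, which is bonded to the terminal nitrogen N2. Each alkyne has the triple bond C6-C1, with a hydrogen on C1 and the varied group on C6. Two bonds form in both members: C9-C6 and N2-C1. No bond breaks as drawn. C9-N5 drops to a single bond, and C6-C1 is a double bond in the products. The varied group sits directly on C6, an atom that gains a bond, while C1 carries its hydrogen. Each product has a five-membered ring, running C6, C1, N2, N5, C9 and back to C6, and the varied group remains on C6 as a substituent of that ring.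

Electronic energy and the gas phase apply to every barrier here; two barriers that lie 1.0 kcal/mol or less apart count as too close to call; either member's barrier starts from the separated molecules; the geometries come from B3LYP-D3(BJ)/def2-SVP for both levels.

At B3LYP-D3(BJ)/def2-SVP one finds a barrier of 12.4 kcal/mol for the pentafluorophenyl member and of 8.0 kcal/mol for the oxazol-2-yl member; the gap is 4.4 kcal/mol, and the lower barrier is the oxazol-2-yl member's.

The pentafluorophenyl member's barrier stands at 15.6 kcal/mol and the oxazol-2-yl member's at 11.1 kcal/mol at ωB97M-V/def2-TZVP: the two lie 4.5 kcal/mol apart, and the oxazol-2-yl member has the lower barrier.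

The pentafluorophenyl member's barrier moves by +3.2 kcal/mol from B3LYP-D3(BJ)/def2-SVP to ωB97M-V/def2-TZVP, the oxazol-2-yl member's by +3.1 kcal/mol; the oxazol-2-yl member's barrier less the pentafluorophenyl member's makes a gap of -4.4 kcal/mol before the change and of -4.5 kcal/mol after, a move of 0.1 kcal/mol.

For the 327 pairs counted in this class, which 313 reactions make up, a gap moves by 0.4 kcal/mol in the median where a barrier moves by 3.5 kcal/mol (sizes alone), and by 1.1 kcal/mol or less in eight pairs of ten; where the gap is called at B3LYP-D3(BJ)/def2-SVP, in 226 pairs, the order holds at ωB97M-V/def2-TZVP in 209, turns in 4 and is too close to call in 13; the count takes in this pair too.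

Where a further pair of the class comes in, the gap at ωB97M-V/def2-TZVP is estimated as the gap at B3LYP-D3(BJ)/def2-SVP, plus or minus 1.1 kcal/mol in eight cases of ten; against a gap's 0.4 kcal/mol, a barrier's own median move is 3.5 kcal/mol: twice as much or more; the 1.1 kcal/mol comes from the spread of the gaps' moves and says nothing of the error of either level.

Worked on this pair: a move of 0.1 kcal/mol, within the allowance of 1.1 kcal/mol; the oxazol-2-yl member has the lower barrier at B3LYP-D3(BJ)/def2-SVP and at ωB97M-V/def2-TZVP alike: the order holds.

How often such an estimate holds was counted on some computed cases of the class; for further cases it may hold less often.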